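In `C1CO[B:1]([CH2:5]/[CH:4]=[CH:8]/C2CC2)O1>>C1CO[B:1]([C@H:8](C2CC2)[CH:4]=[CH2:5])O1`, which bonds have to be made and broken, and what can be said about the barrier of this step?

The bond to be made is B1-C8 and the bond to be broken is B1-C5. The step drawn here, read from left to right, is a 1,3-borotropic shift of an allylboron compound. Let us go through the drawing slowly, beginning with the reactant. The boron atom B1 sits in a five-membered ring made of B1, two oxygen atoms and two methylene carbons, and each oxygen is bonded directly to B1. Outside that ring, B1 carries one substituent, a chain of three carbons. C5 is the methylene carbon attached to B1. C5 is bonded to C4, and C4 carries one hydrogen. C4 is joined by a double bond to C8, which carries one hydrogen and a cyclopropyl group. Across that double bond, C5 and the cyclopropyl group are drawn trans. So boron begins on one end of the three-carbon chain, and C8, at the opposite end, is the carbon that receives it. The middle carbon, C4, is bonded to boron on neither side of the arrow. Alongside the exchange at boron, the double bond of the chain changes place: C4-C8 drops to a single bond and C5-C4 rises to a double bond. The ring at boron and the cyclopropyl group are drawn alike on both sides of the arrow.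

In the product, C8 bears B1, one hydrogen, the cyclopropyl group and C4, and it is a stereocentre drawn with one definite configuration. C5 is now the methylene end of a vinyl group on C8.

Both barriers are electronic energies in the gas phase, counted from the reactant at its lowest located minimum, on geometries from B3LYP-D3(BJ)/def2-SVP. -1.9 kcal/mol: by so much this step's barrier moves from B3LYP/def2-SVP, 45.1 kcal/mol, to B3LYP-D3(BJ)/def2-SVP, 43.2 kcal/mol. Among the 131 steps of its class computed alike the median move is -2.2 kcal/mol; between -3.0 kcal/mol and -1.4 kcal/mol lie eight of ten: this step lies inside that span. For a next step of this class computed alike: add the class's median to the barrier at B3LYP/def2-SVP and allow for 0.8 kcal/mol: in eight of ten or more of these steps the sum lay that near the barrier at B3LYP-D3(BJ)/def2-SVP. For this step the sum is 42.9 kcal/mol and the barrier at B3LYP-D3(BJ)/def2-SVP 43.2 kcal/mol: 0.3 kcal/mol apart, within the allowance; taken as it is, the barrier at B3LYP/def2-SVP misses that at B3LYP-D3(BJ)/def2-SVP by 1.9 kcal/mol; this step is itself among the 131 steps counted.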